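In the reaction `C[C:6]#[N+:4][N-:3]/[C:9](C)=[N:7]/Cc1ccccc1>>C[c:6]1[n:4][n:3][c:9](C)[n:7]1Cc1ccccc1`, a methyl group sits on C6, a second methyl group sits on C9, and a benzyl group sits on N7. The open-chain reactant carries a formal positive charge on N4 and a formal negative charge on N3, with N3 bonded directly to C9. C6 and N7 stand at the two ends of this five-atom chain, and the new bond C6-N7 forms between them. C6-N4 drops from a triple to a double bond, N3-C9 rises to a double bond and C9-N7 drops to a single bond. The drawn product holds a five-membered ring.

The step drawn here, read from left to right, is a ring closure of an N-imidoyl nitrile imine to a 4H-1,2,4-triazole.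

How high does the saddle point lie above the reactant, and what happens to that height from one kind of energy to the next? What do other levels of theory give on the same geometries? How much energy separates the two ends of the path?

For what comes below, energies are given in electronic energy at ωB97M-V/def2-TZVP//B3LYP-D3(BJ)/def2-SVP in the gas phase, unless something else is named, and a barrier is counted from the reactant at its lowest located minimum. The calculation finds a barrier in electronic energy above the reactant at its lowest located minimum at ωB97M-V/def2-TZVP//B3LYP-D3(BJ)/def2-SVP in the gas phase that comes to 3.5 kcal/mol. Zero-point energy comes in next, with a barrier in electronic energy with zero-point energy above the reactant at its lowest located minimum at ωB97M-V/def2-TZVP//B3LYP-D3(BJ)/def2-SVP in the gas phase that comes to 3.4 kcal/mol. The step to enthalpy brings a barrier in enthalpy above the reactant at its lowest located minimum at ωB97M-V/def2-TZVP//B3LYP-D3(BJ)/def2-SVP in the gas phase that comes to 2.8 kcal/mol. Free energy comes after that, as a barrier in free energy (harmonic, 1 atm) above the reactant at its lowest located minimum at ωB97M-V/def2-TZVP//B3LYP-D3(BJ)/def2-SVP in the gas phase that comes to 4.7 kcal/mol.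

The treatment of low modes after Grimme places the entropy of each vibration between that of a harmonic oscillator and that of a free rotor, closer to the rotor the softer the vibration, while zero-point energy and enthalpy stay harmonic. With this treatment the step has a barrier in free energy (low modes after Grimme, 1 atm) above the reactant at its lowest located minimum at ωB97M-V/def2-TZVP//B3LYP-D3(BJ)/def2-SVP in the gas phase that comes to 4.2 kcal/mol. The other standard state appears in a barrier in free energy (harmonic, 1 M) above the reactant at its lowest located minimum at ωB97M-V/def2-TZVP//B3LYP-D3(BJ)/def2-SVP in the gas phase that comes to 4.7 kcal/mol. Its counterpart with the low modes so treated is a barrier in free energy (low modes after Grimme, 1 M) above the reactant at its lowest located minimum at ωB97M-V/def2-TZVP//B3LYP-D3(BJ)/def2-SVP in the gas phase that comes to 4.2 kcal/mol.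

The level of theory is the remaining variable. With the saddle point and the minima on both sides kept as optimised at B3LYP-D3(BJ)/def2-SVP, the barrier in electronic energy above the reactant at its lowest located minimum in the gas phase comes to 5.1 kcal/mol at B3LYP-D3(BJ)/def2-SVP, 4.7 kcal/mol at PBE0-D3(BJ)/def2-TZVP, 5.1 kcal/mol at ωB97X-D/def2-SVP, 4.7 kcal/mol at ωB97X-D/def2-TZVP and 3.5 kcal/mol at ωB97M-V/def2-TZVP. Set against the level of the geometry, going from B3LYP-D3(BJ)/def2-SVP to PBE0-D3(BJ)/def2-TZVP//B3LYP-D3(BJ)/def2-SVP, in electronic energy in the gas phase, moves the barrier, counted from the reactant at its lowest located minimum, by 0.4 kcal/mol, which counts as about the same. On the same reference, going from B3LYP-D3(BJ)/def2-SVP to ωB97X-D/def2-SVP//B3LYP-D3(BJ)/def2-SVP, in electronic energy in the gas phase, moves the barrier, counted from the reactant at its lowest located minimum, by 0.1 kcal/mol, which counts as about the same. Likewise, going from B3LYP-D3(BJ)/def2-SVP to ωB97X-D/def2-TZVP//B3LYP-D3(BJ)/def2-SVP, in electronic energy in the gas phase, moves the barrier, counted from the reactant at its lowest located minimum, by 0.4 kcal/mol, which counts as about the same.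

The step ends with a -57.8 kcal/mol reaction energy in electronic energy between the minima at the two ends of the path at B3LYP-D3(BJ)/def2-SVP in the gas phase. It also has a -64.5 kcal/mol reaction energy in electronic energy between the minima at the two ends of the path at ωB97M-V/def2-TZVP//B3LYP-D3(BJ)/def2-SVP in the gas phase.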